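`C[C@@:4]1([CH:1]=O)[CH:2]=[CH:3][CH:9]=[C:6]1Cl>>C[C:4]1=[C:6](Cl)[CH:9]=[CH:3][C@H:2]1[CH:1]=O`

`C[C@:4]1([CH:1]=O)[CH:2]=[CH:3][CH:9]=[C:6]1c1ccc(C(F)(F)F)cc1>>C[C:4]1=[C:6](c2ccc(C(F)(F)F)cc2)[CH:9]=[CH:3][C@@H:2]1[CH:1]=O`

The two reactions shown share their class: either one, taken from left to right as drawn, is a [1,5]-sigmatropic shift of an acyl group around a cyclopentadiene ring.

The two structures differ in one place: the group on C6 is a chlorine atom in the chloro member and a 4-(trifluoromethyl)phenyl ring in the 4-(trifluoromethyl)phenyl member. Each left-hand side is a cyclopentadiene, a ring of five carbon atoms. In it, the saturated ring carbon C4 bears a methyl group and a formyl group, the latter bonded through its carbon C1, and the ring's double bonds are C2-C3 and C9-C6. Each right-hand side is an isomer of its left-hand side and again a cyclopentadiene. Its saturated ring carbon is C2, which bears the formyl group and a hydrogen atom, while C4 is now a double-bonded ring carbon that bears the methyl group alone. The bonds that differ between the two sides are the same in both members. C1-C2 forms and C1-C4 breaks. C4-C6 rises to a double bond, and so does C3-C9. C2-C3 drops to a single bond, and so does C9-C6. The changed group therefore stands on an atom whose bonds change, on both sides of each reaction. On the left-hand side, C6 is next to C4, and C1 is two bonds from C6. On the right-hand side, C6 is an end of the double bond C4-C6, and C1 is three bonds from C6.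

Reaction energies are ranked with their signs, the more negative being the lower, and not ranked at 1.0 kcal/mol or less apart; either member's reaction energy is a difference between the reactant and the product, each at its lowest located minimum: right-hand side less left-hand side; neither the kind of energy nor the level changes: each number is an electronic reaction energy at B3LYP-D3(BJ)/def2-SVP; structures are not part of the comparison: reactants and products are the gas-phase ones in both media. The chloro member's reaction energy in the gas phase amounts to -1.4 kcal/mol, the 4-(trifluoromethyl)phenyl member's to 1.2 kcal/mol, so that the chloro member lies 2.6 kcal/mol lower. In a conductor-like polarizable continuum model of acetonitrile, -1.7 kcal/mol is computed as the reaction energy of the chloro member, 0.9 kcal/mol as that of the 4-(trifluoromethyl)phenyl member: the chloro member is lower in reaction energy by 2.6 kcal/mol. Run the 4-(trifluoromethyl)phenyl member's reaction forwards and the chloro member's backwards, on paper: the energy of that exchange is the 4-(trifluoromethyl)phenyl member's reaction energy less the chloro member's. The shifts from the gas phase to the conductor-like model of acetonitrile are -0.3 kcal/mol (the chloro member) and -0.3 kcal/mol (the 4-(trifluoromethyl)phenyl member): the difference stays at +2.6 kcal/mol, the same to the tenth. For 126 pairs from 121 reactions of the class, a reaction energy shifts by 0.3 kcal/mol in the median, a difference by 0.2 kcal/mol (sizes only); eight in ten differences change by 0.6 kcal/mol at most; for the 60 pairs that can be ranked in the gas phase, the ranking in the conductor-like model of acetonitrile is the same in 53, reversed in none and too close to call in 7; this pair is part of that count. On a further pair from this class, take the difference as it stands in the gas phase and use that value in the conductor-like model of acetonitrile: eight pairs out of ten stay within 0.6 kcal/mol; of the 60 ranked pairs the ranking survives in 53; one reaction energy alone shifts by 0.3 kcal/mol in the median, more than the 0.2 kcal/mol of a difference but short of double; the accuracy of the continuum model is not what these counts test. The rule holds exactly here: the difference is the same to the tenth at both settings; the chloro member stays the lower member, in the gas phase and in the conductor-like model of acetonitrile.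

How often such an estimate holds was counted on some computed cases of the class; for further cases it may hold less often.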